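`C1C[C:2]([CH3:1])([N+:5](=[O:9])[O-:7])C1`

A methyl group and a nitro group share one carbon of a four-membered ring, C2, in the reactant of `C1C[C:2]([CH3:1])([N+:5](=[O:9])[O-:7])C1>>C1C[C:2](=[CH2:1])C1.[N:5](=[O:9])[OH:7]`. The step drawn here, read from left to right, is a five-centre loss of nitrous acid from a nitroalkane. C2 bears no hydrogen, and two ring methylene carbons flank it. The methyl carbon, C1, bears three hydrogens, among them H1. The nitrogen of the nitro group, N5, is bonded to C2 and carries a formal positive charge; it has a double bond to O9 and a single bond to O7, and O7 carries the formal negative charge. H1-C1 breaks and H1-O7 forms. C2-N5 breaks, and C1-C2 rises to a double bond, which makes C1 a methylene end on the ring. In the nitrous acid that departs, N5 bears no formal charge and O7 bears the former H1. Electronic energies in the gas phase, barriers from the reactant at its lowest located minimum; both levels on geometries from B3LYP-D3(BJ)/def2-SVP. The barrier of this step: 45.0 kcal/mol at B3LYP-D3(BJ)/def2-SVP; 43.8 kcal/mol at B3LYP-D3(BJ)/def2-TZVP; the move, -1.2 kcal/mol. In its class the 94 steps computed alike have a median move of -1.6 kcal/mol; between -2.5 kcal/mol and -0.7 kcal/mol fall eight of ten moves: this step lies inside that span. Take what B3LYP-D3(BJ)/def2-SVP gives for the barrier of a next step computed alike, add the class's median, and the result estimates the B3LYP-D3(BJ)/def2-TZVP barrier within an allowance of 0.9 kcal/mol: among the steps counted the allowance covered eight of ten or more. Left as it stands, this step's 45.0 kcal/mol at B3LYP-D3(BJ)/def2-SVP lies 1.2 kcal/mol from its barrier at B3LYP-D3(BJ)/def2-TZVP; the sum comes to 43.4 kcal/mol with the median, 0.4 kcal/mol away: within the allowance. This step is not among the 94 steps counted.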